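A: Look at `OC[c:10]1c[c:1]([O:8][CH2:2][CH:3]=[CH2:12])[cH:6][cH:5][cH:7]1`. O8 sits on ring carbon C1 and carries an allyl chain, C2, C3 and the terminal methylene C12. C6, next to C1 in the ring, bears only a hydrogen. The hydroxymethyl group stands on C10, opposite C6 across the six-membered ring.

B: And the product?

A: `OC[C:10]1=C[C:1](=[O:8])[C@H:6]([CH2:12][CH:3]=[CH2:2])[CH:5]=[CH:7]1`. C6-C12 forms and O8-C2 breaks. C1-O8 rises to a double bond, and C2-C3 rises to a double bond, while C3-C12 drops to a single bond. C6 ends up with four single bonds and a new stereocentre.

B: Which atoms make the ring at the saddle point?

A: Six of them: C1, O8, C2, C3, C12 and C6, in a chair. C5-C7 and C7-C10 change as well and lie outside that ring.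

B: What would one expect for the height?

A: The forecaster reasoned that the hydroxymethyl group should leave the barrier almost untouched. It reasoned that a hydrogen on C6 should put no obstacle in the way of the allyl end. The forecaster thought that giving up the benzene ring's delocalisation would add cost over an aliphatic allyl vinyl ether. For the reaction energy, the forecaster argued that the new carbonyl and the new carbon-carbon bond would repay that cost only in part, so the step should end somewhat above the ether.

B: Fix the convention, then.

A: Here it is: unless something else is named, an energy here is an electronic energy at ωB97M-V/def2-TZVP on geometries from B3LYP-D3(BJ)/def2-SVP in the gas phase, and a barrier is counted from the reactant at its lowest located minimum. The optimised saddle point yields a barrier of 40.0 kcal/mol in electronic energy above the reactant at its lowest located minimum at ωB97M-V/def2-TZVP//B3LYP-D3(BJ)/def2-SVP in the gas phase.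

B: The blind forecast of 33.0 kcal/mol for the barrier in electronic energy above the reactant at its lowest located minimum at ωB97M-V/def2-TZVP//B3LYP-D3(BJ)/def2-SVP in the gas phase came out 7.0 kcal/mol too low. What of the dienone?

A: The two sides are separated by a reaction energy of 7.9 kcal/mol in electronic energy between the separate, relaxed molecules of the two sides at ωB97M-V/def2-TZVP//B3LYP-D3(BJ)/def2-SVP in the gas phase. On that quantity, the blind forecast of 4.0 kcal/mol for the reaction energy in electronic energy between the separate, relaxed molecules of the two sides at ωB97M-V/def2-TZVP//B3LYP-D3(BJ)/def2-SVP in the gas phase came out 3.9 kcal/mol too low.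

B: Is that one barrier the same at every level?

A: The geometries stay fixed and only the level changes: on the geometries optimised at B3LYP-D3(BJ)/def2-SVP, the saddle point's and those of the minima on both sides, the barrier in electronic energy above the reactant at its lowest located minimum in the gas phase comes to 34.3 kcal/mol at B3LYP-D3(BJ)/def2-SVP, 32.5 kcal/mol at B3LYP-D3(BJ)/6-31G(d), 42.0 kcal/mol at ωB97X-D/def2-SVP, 40.1 kcal/mol at ωB97X-D/def2-TZVP and 40.0 kcal/mol at ωB97M-V/def2-TZVP.

B: Take the shifts against the geometry's own level.

A: With the other small basis, in electronic energy in the gas phase, the change from B3LYP-D3(BJ)/def2-SVP to B3LYP-D3(BJ)/6-31G(d)//B3LYP-D3(BJ)/def2-SVP lowers the barrier, counted from the reactant at its lowest located minimum, by 1.8 kcal/mol. With the other functional, in electronic energy in the gas phase, the change from B3LYP-D3(BJ)/def2-SVP to ωB97X-D/def2-SVP//B3LYP-D3(BJ)/def2-SVP raises the barrier, counted from the reactant at its lowest located minimum, by 7.7 kcal/mol.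

B: And with its triple-zeta basis?

A: There, in electronic energy in the gas phase, the change from B3LYP-D3(BJ)/def2-SVP to ωB97X-D/def2-TZVP//B3LYP-D3(BJ)/def2-SVP raises the barrier, counted from the reactant at its lowest located minimum, by 5.8 kcal/mol.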